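`O=C/[CH:4]=[CH:1]/c1ccco1.C[C:8](=[O:3])[O:7][OH:5]`

You start with the bonds to be made and broken at C1, C4, O3, O5, O7 and H5, and you read them from the reaction as drawn: `O=C/[CH:4]=[CH:1]/c1ccco1.C[C:8](=[O:3])[O:7][OH:5]>>O=C[C@H:4]1[C@H:1](c2ccco2)[O:5]1.C[C:8]([OH:3])=[O:7]`. As drawn, from left to right, this step is an epoxidation of an alkene by a peracid (the Prilezhaev reaction).

What does each molecule bring? The first is an aldehyde. Its carbon-carbon double bond is C4-C1: C4 carries the aldehyde group and one hydrogen, and C1 carries one hydrogen and a furan ring, a five-membered ring of four carbons and one oxygen. The furan ring is attached to C1 through the carbon next to its ring oxygen.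

The second molecule is the peracid, `C[C:8](=[O:3])[O:7][OH:5]`. C8 carries a methyl group, a double bond to O3 and a single bond to O7. O7 is joined to O5, and O5 carries H5.

Which bonds have to go? Two of them: O5-O7 breaks, and O5-H5 breaks. Which ones are made? Three: C4-O5 forms, C1-O5 forms, and H5-O3 forms. Look at O5 here: it is the atom that passes from the peracid to the alkene carbons.

What happens to the bonds that stay in place? C4-C1 drops to a single bond. In the peracid, C8-O3 drops to a single bond, and O7-C8 rises to a double bond. The furan ring, the aldehyde group and the methyl group have no bond that changes as drawn.

And what do you hold at the end? There are two products: the epoxide `O=C[C@@H:4]1[O:5][C@H:1]1c1ccco1`, with its new three-membered ring of C4, C1 and O5, and acetic acid, `C[C:8](=[O:7])[OH:3]`, with its new hydroxyl group on C8.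

In this class two molecules meet at the saddle point; level, geometries and harmonic frequencies: B3LYP-D3(BJ)/def2-SVP; ideal gases, 298.15 K, 1 atm each; barriers count from the separated molecules. The Gibbs free energy of activation is the electronic barrier plus the changes in zero-point energy and thermal enthalpy, plus the entropy term, which is minus the temperature times the change in entropy. This reaction's barrier: 15.1 kcal/mol in electronic energy, 25.1 kcal/mol in free energy; the correction is +10.0 kcal/mol. Two molecules become one unit at the saddle point, so free motion turns into vibration: the entropy term alone comes to +10.5 kcal/mol. 177 reactions of the class are counted: their median correction is +10.8 kcal/mol, and four of five run from +10.2 kcal/mol to +11.8 kcal/mol; here it lies under that range. Among these reactions a correction of +10.8 kcal/mol brought the electronic barrier to the one in free energy, within a margin of 1.0 kcal/mol, in at least four cases in five. Here: 15.1 kcal/mol plus 10.8 kcal/mol makes 25.9 kcal/mol, against 25.1 kcal/mol computed: 0.8 kcal/mol apart, inside the margin; the margin is the longer of that range's two sides from the median, so a reaction beyond the end nearer the median can still lie inside it. B3LYP-D3(BJ)/def2-SVP puts this step's electronic barrier too low. On the same geometries ωB97M-V/def2-TZVP gives this step an electronic barrier of 27.8 kcal/mol, though it may overshoot there.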